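Look at the drawn structure with me. The reactant `C1N[CH2:1][C:9]1=[N:8][OH:7]` is a four-membered ring holding one amine nitrogen, and its carbon C9 carries an oxime group outside the ring. C9 is doubly bonded to N8, N8 is singly bonded to O7, and O7 bears the hydrogen H7. Next to C9 in the ring sits C1, a methylene carbon, and H1 is one of its hydrogens. On its other side C1 is joined to the ring nitrogen.

What has to happen? The products are `[H][H]` and `[O:7]=[N:8][C:9]1=[CH:1]NC1`. C1-H1 breaks, O7-H7 breaks, and H7-H1 forms. In the drawing C9-C1 rises to a double bond, N8-C9 drops to a single bond, and O7-N8 rises to a double bond. Count the reacting atoms round: H1, C1, C9, N8, O7, H7. The transition state holds them in a ring of six atoms.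

What would you expect from the structures alone? A forecaster who saw no number reasoned that two sigma bonds have to be given up in a cyclic arrangement. It reasoned that the return would be only the bond between the two hydrogens and some extra pi bonding. The forecaster thought the new double bond inside the small ring would add to the cost, and it therefore expected a high barrier. The forecaster judged the carbon-hydrogen bond to be weaker than the oxygen-hydrogen bond. It thought that charge developing at C1 would be stabilised by the neighbouring carbon-nitrogen double bond, so it expected C1-H1 to change before O7-H7. The forecaster assumed an energy-consuming step, so the transition state should come late. The forecaster expected a single continuous stage.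

Now walk along the path. Two conventions are needed: what follows is electronic energy at B3LYP-D3(BJ)/def2-SVP in the gas phase wherever nothing else is named, with each barrier counted from the minimum at the reactant end of the path, and bond orders are Wiberg bond orders in the IAO basis.

Where do the two hydrogens stand near the start of the stretch? The calculation finds that 4% into the stretch of the path in which the bonds change, the electronic energy at B3LYP-D3(BJ)/def2-SVP in the gas phase stands at 20.9 kcal/mol above the minimum at the reactant end of the path; H7-H1 is 1.52 Å long (bond order 0.04), C1-H1 is 1.24 Å long (0.84), O7-H7 is 0.99 Å long (0.81).

How high is the top? The calculation gives a 56.5 kcal/mol barrier in electronic energy above the minimum at the reactant end of the path at B3LYP-D3(BJ)/def2-SVP in the gas phase. On the same geometries it also gives a 66.4 kcal/mol barrier in electronic energy above the minimum at the reactant end of the path at ωB97M-V/def2-TZVP//B3LYP-D3(BJ)/def2-SVP in the gas phase. On the height, the blind forecast of 60.0 kcal/mol for the barrier in electronic energy above the minimum at the reactant end of the path at B3LYP-D3(BJ)/def2-SVP in the gas phase came out 3.5 kcal/mol too high.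

Where does that top lie? In the calculation, the transition state lies at 47% of the stretch of the path in which the bonds change. On its position, the blind forecast that the transition state would be late holds: judged by how far the bond changes have come, the transition state is late.

Which of the two bonds to hydrogen goes when? The calculation finds that C1-H1 is half changed at 33% of the stretch of the path in which the bonds change, and that O7-H7 is half changed at 41% of that stretch. On the sequence, the blind forecast that C1-H1 would change before O7-H7 along the path has the numbers leaning in its favour: they put C1-H1 ahead, though not by enough on every measure for a firm call.

Now look beyond the top at the pair of hydrogens and at the two atoms they are leaving. There the calculation finds that 72% into the stretch of the path in which the bonds change, the electronic energy at B3LYP-D3(BJ)/def2-SVP in the gas phase stands at 51.5 kcal/mol above the minimum at the reactant end of the path; H7-H1 is 0.80 Å long (bond order 0.82), C1-H1 is 2.09 Å long (0.07), O7-H7 is 1.63 Å long (0.14).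

And the shape of the whole path? Here the blind forecast that the path would run in one stage holds: the path runs in one stage.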